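An acetyl group, a methyl group and a methoxyethyl chain sit on or next to the reacting atoms of `C/[N+:1]([CH2-:3])=[CH:4]/[C:2](C)=O.COCC[C:6]#[CH:8]>>COCC[C:6]1=[CH:8][C@H:4]([C:2](C)=O)[N:1](C)[CH2:3]1`. As drawn, from left to right, this step is a 1,3-dipolar cycloaddition of an azomethine ylide to an alkyne. In the ylide, N1 bears a formal positive charge and a methyl group, and it is bonded to two carbons: C3, a methylene end with a formal negative charge, and C4, joined to N1 by a double bond. C4 carries one hydrogen and the acetyl group, whose carbonyl carbon is C2. The alkyne has its triple bond between C6 and C8. C8 is the terminal carbon and carries one hydrogen; C6 carries a chain of two methylene groups ending in a methoxy group. Two bonds form: C4-C8 joins the acetyl-bearing carbon of the ylide to the terminal alkyne carbon, and C3-C6 joins the methylene end to the substituted alkyne carbon. C8-C6 drops to a double bond, and the double bond from N1 to C4 becomes a single bond. The product holds a new five-membered ring with a neutral N1, and C4 is now a stereocentre, drawn as one configuration. In this class two molecules meet at the saddle point; its barriers here are measured from the separated molecules, at B3LYP-D3(BJ)/def2-SVP, on that level's own geometries and harmonic frequencies, each gas ideal at 1 atm, 298.15 K. Zero-point energy, thermal enthalpy and entropy all change on the way up; the first two changes, and minus the temperature times the third, make the electronic barrier a free energy of activation. This step's barrier: 4.1 kcal/mol in electronic energy, 18.3 kcal/mol in free energy; the correction is +14.2 kcal/mol. By itself the entropy term is +13.5 kcal/mol: two molecules that moved freely are one unit at the saddle point, and that motion is now vibration. Four in five of 209 counted steps of the class show a correction from +11.9 kcal/mol to +15.4 kcal/mol, median +13.2 kcal/mol; this step's correction lies inside that range. The electronic barrier of a further step, raised by 13.2 kcal/mol, estimates the barrier in free energy; the margin, 2.2 kcal/mol, was enough for at least four in five counted steps. 4.1 kcal/mol plus 13.2 kcal/mol makes 17.3 kcal/mol; computed: 18.3 kcal/mol; the gap, 1.0 kcal/mol, lies inside the margin.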